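The forecaster saw the structures, the bonds that change, the level and the medium. It saw no number of the calculation. I start where it started, with the reaction as drawn: `C/[CH:3]=[CH:2]\N.C=[CH:1][O:5]C>>C=[CH:1][CH:3](C)[CH:2](N)[O:5]C`. Partner A is `C=[CH:1][O:5]C`, which bears C1 and O5, and partner B is `C/[CH:3]=[CH:2]\N`, which bears C2 and C3.

I read the drawing before anything else. C3 bears a methyl group. C2 bears an amino group. O5 bears a methyl group and sits on C1. C1 keeps its double bond to the terminal carbon, and that vinyl unit is still there in the product. Two bonds form: C1-C3 and O5-C2. One bond breaks: C1-O5. C2-C3 drops to a single bond. The reacting atoms C1, C3, C2 and O5 form a ring of four atoms at the transition state. That much I can commit to from the structures alone.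

Now the forecaster's reasoning, in order. The forecaster argued that a thermal four-centre event had no favourable cyclic orbital phase relationship. It reasoned that such an event should be intrinsically costly. The forecaster expected the amino group to soften this a little by pushing electron density onto C3. C3 would then reach for C1, and C2 would accept O5. The forecaster thought that cleaving a strong carbon-oxygen sigma bond in the same event would still keep the cost up. It guessed a figure for the barrier on that reasoning.

Then the lengths. The forecaster expected O5-C2 to be the longer of the two forming bonds at the transition state, because oxygen transfer should trail carbon-carbon bond formation. It guessed a length for each of them. The forecaster judged that the partly formed and partly broken bonds would balance. It expected a central transition state.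

Now the calculation. I take the forming carbon-carbon bond to begin with. The optimised structure has a C1-C3 distance of 1.60 Å at the transition state. The forecast of 2.10 Å for C1-C3 came out 0.50 Å too long. Next I go to the bond that reaches the oxygen. Its value is an O5-C2 distance of 2.17 Å. The forecast of 2.20 Å for O5-C2 came out 0.03 Å too long, which counts as a hit. The breaking bond runs from a C1-O5 distance of 1.35 Å at the reactant end of the path to a C1-O5 distance of 1.65 Å at the transition state. For scale I note a C1-C3 distance of 1.51 Å at the product end of the path and an O5-C2 distance of 1.43 Å.

How far has each bond come? By bond order is meant the Wiberg bond order in the IAO basis, by charge the IAO charge, at B3LYP-D3(BJ)/def2-SVP. The saddle point carries a C1-C3 bond order of 0.85 at the transition state, along with an O5-C2 bond order of 0.24 and a C1-O5 bond order of 0.60. C1-C3 stands at 84% of its change in bond order. O5-C2 stands at 27% of its change in bond order. C1-O5 stands at 44% of its change in bond order. The three forming and breaking bonds have made 51% of their change in bond order on average. The blind forecast that the transition state would be central holds: this is a central transition state. Along the path the bonds change in one stage. Along the path O5-C2 lags behind C1-C3.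

I check the charges next, each atom beside its own starting value. The oxygen goes from O5 with a charge of -0.32 e at the reactant end of the path to O5 with a charge of -0.46 e at the transition state. The amino-bearing carbon goes from C2 with a charge of -0.04 e at the reactant end of the path to C2 with a charge of 0.11 e at the transition state.

Which frontier orbitals face each other? I write down the HOMO of partner B at -5.3 eV at B3LYP-D3(BJ)/def2-SVP and the LUMO of partner A at 0.7 eV at B3LYP-D3(BJ)/def2-SVP. The gap from the HOMO of partner B to the LUMO of partner A at B3LYP-D3(BJ)/def2-SVP, 6.0 eV, is smaller than the gap from the HOMO of partner A to the LUMO of partner B at B3LYP-D3(BJ)/def2-SVP, 7.4 eV.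

Now the cost, and I fix the convention before any energy. Energies are given in electronic energy at ωB97M-V/def2-TZVP//B3LYP-D3(BJ)/def2-SVP in the gas phase, unless something else is named, and a barrier is counted from the separated molecules. I begin with what each partner pays. The electronic distortion energy of partner B at B3LYP-D3(BJ)/def2-SVP in the gas phase, 21.8 kcal/mol, is smaller than that of partner A, 67.1 kcal/mol. Against that stands an electronic interaction energy of -40.7 kcal/mol between the two distorted partners at the transition state at B3LYP-D3(BJ)/def2-SVP in the gas phase. The climb itself remains. One figure for it is a barrier of 48.1 kcal/mol in electronic energy above the separated molecules at B3LYP-D3(BJ)/def2-SVP in the gas phase. The figure I settle on is a barrier of 53.8 kcal/mol in electronic energy above the separated molecules at ωB97M-V/def2-TZVP//B3LYP-D3(BJ)/def2-SVP in the gas phase. The blind forecast of 46.0 kcal/mol for the barrier in electronic energy above the separated molecules at ωB97M-V/def2-TZVP//B3LYP-D3(BJ)/def2-SVP in the gas phase came out 7.8 kcal/mol too low.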